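Student: What does "the barrier" of this step mean when one saddle point carries several numbers?

Tutor: Start with the bonds in `FC(F)(F)[C:6]#[N+:2][S-:7].C/[CH:3]=[N:4]/c1ccc(Cl)cc1>>C[C@H:3]1[C:6](C(F)(F)F)=[N:2][S:7][N:4]1c1ccc(Cl)cc1`: C6-C3 and S7-N4 have to be made, and as drawn no bond breaks outright. C3-N4 drops to a single bond. C6-N2 is drawn triple on the left and double on the right. C6 bears the trifluoromethyl group, N2 carries the formal positive charge and S7 the formal negative one. In the imine, C3 bears the methyl group and N4 the chlorophenyl ring. The new bonds join carbon to carbon and sulfur to nitrogen. The product is a five-membered ring of one sulfur atom, two nitrogen atoms and two carbon atoms.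

As drawn, from left to right, this step is a 1,3-dipolar cycloaddition of a nitrile sulfide to an imine. This way round is computed here as a rival to the other one; whether partners of these two kinds take it in an experiment is not said here.

Three questions now stand open. How high is the saddle point? From which starting point is that height counted? How far does the number move when the method or the medium around the molecules changes?

Before any height can be named, we have to fix a convention: what follows is electronic energy at ωB97M-V/def2-TZVP on geometries from B3LYP-D3(BJ)/def2-SVP in the gas phase wherever nothing else is named, with each barrier counted from the separated molecules. On that footing the calculation gives a barrier of 10.9 kcal/mol in electronic energy above the separated molecules at ωB97M-V/def2-TZVP//B3LYP-D3(BJ)/def2-SVP in the gas phase.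

Now change only the starting point. The two partners can sit together as a complex, a minimum of its own at the reactant end of the path. The same saddle point then carries a barrier of 18.0 kcal/mol in electronic energy above the complex of the two partners at ωB97M-V/def2-TZVP//B3LYP-D3(BJ)/def2-SVP in the gas phase. How far apart do the two zeros lie? Counted from the complex of the two partners the barrier in electronic energy at B3LYP-D3(BJ)/def2-SVP in the gas phase is 9.7 kcal/mol higher than counted from the separated molecules. One caution: in a basis of this size each partner borrows the other's basis functions once the two are close, which lowers the complex and the transition state by a few kcal/mol against the separated molecules (basis-set superposition).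

Next comes the method, and the question of what other levels make of this saddle point. With the saddle point and the minima on both sides kept as optimised at B3LYP-D3(BJ)/def2-SVP, the barrier in electronic energy above the separated molecules in the gas phase comes to 3.4 kcal/mol at B3LYP-D3(BJ)/def2-SVP, 9.5 kcal/mol at M06-2X/6-311+G(d,p), 8.7 kcal/mol at ωB97X-D/def2-SVP and 10.9 kcal/mol at ωB97M-V/def2-TZVP. Each shift can also be read on its own. Going from B3LYP-D3(BJ)/def2-SVP to M06-2X/6-311+G(d,p)//B3LYP-D3(BJ)/def2-SVP, in electronic energy in the gas phase, raises the barrier, counted from the separated molecules, by 6.1 kcal/mol. Beside it, going from B3LYP-D3(BJ)/def2-SVP to ωB97X-D/def2-SVP//B3LYP-D3(BJ)/def2-SVP, in electronic energy in the gas phase, raises the barrier, counted from the separated molecules, by 5.3 kcal/mol.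

Last comes the medium around the molecules, in three continuum settings. For the first, going from the gas phase to a conductor-like polarizable continuum model of acetonitrile at B3LYP-D3(BJ)/def2-SVP, in electronic energy, raises the barrier, counted from the separated molecules, by 1.9 kcal/mol. For the second, going from the gas phase to the SMD (solvation model based on density) continuum model of acetonitrile at B3LYP-D3(BJ)/def2-SVP, in electronic energy, raises the barrier, counted from the separated molecules, by 2.4 kcal/mol. For the third, going from the gas phase to the SMD (solvation model based on density) continuum model of toluene at B3LYP-D3(BJ)/def2-SVP, in electronic energy, raises the barrier, counted from the separated molecules, by 2.2 kcal/mol.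

And where does the step lead? The path closes with a reaction energy in electronic energy between the minima at the two ends of the path at B3LYP-D3(BJ)/def2-SVP in the gas phase that comes to -25.7 kcal/mol. The step ends with a reaction energy in electronic energy between the minima at the two ends of the path at ωB97M-V/def2-TZVP//B3LYP-D3(BJ)/def2-SVP in the gas phase that comes to -37.8 kcal/mol.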